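`N#Cc1cccc(C[N+:8]([B-:3](F)(F)[CH2:6][CH:5]=[CH2:1])=[CH2:7])c1>>N#Cc1cccc(C[N:8]([B:3](F)F)[CH2:7][CH2:1][CH:5]=[CH2:6])c1`

`CCC(=O)C[N+:8]([B-:3](F)(F)[CH2:6][CH:5]=[CH2:1])=[CH2:7]>>CCC(=O)C[N:8]([B:3](F)F)[CH2:7][CH2:1][CH:5]=[CH2:6]`

Read from left to right, both reactions drawn here are of one class: each is a transfer of the allyl group from boron to the imine carbon within the adduct of an allylborane with an imine, over a ring of six, giving an aminoborane.

The single change between the two structures lies on the methylene carbon bonded to N8: the 3-cyanophenyl member carries a 3-cyanophenyl ring there, and the propanoyl member carries a propanoyl group, attached through its carbonyl carbon. The rest of the two reactants is the same. In each, N8 bears a formal positive charge and B3 a formal negative one. B3 carries two fluorines and an allyl group, whose atoms are C6, C5 and C1, with the double bond between C5 and C1. N8 is singly bonded to B3 and doubly bonded to the imine carbon C7.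

In both members, C1-C7 forms between the terminal alkene carbon and the imine carbon, and C6-B3 breaks. C5-C6 rises to a double bond, while C1-C5 and N8-C7 each drop to a single bond. The atoms C1, C5, C6, B3, N8 and C7 make up the ring of six. The changed group is bonded to none of these six atoms: the methylene carbon next to N8 stands between it and the ring, which places the group further off.

Each product is an aminoborane with no formal charges. Its N8 is bonded to B3, which keeps both fluorines, to the methylene carbon with the changed group, and to a four-carbon chain running through C7, C1 and C5 to a terminal alkene carbon, C6.

The numbers compared are electronic energies in the gas phase; no structure is optimised anew for either level: the geometries are those of B3LYP-D3(BJ)/def2-SVP; two barriers that lie 1.0 kcal/mol or less apart count as too close to call; both members' barriers are counted from the reactant at its lowest located minimum. Each member's transition state is a boat; the chair paths are not compared here.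

At B3LYP/def2-SVP the barrier is 15.2 kcal/mol for the 3-cyanophenyl member and 13.7 kcal/mol for the propanoyl member: the propanoyl member has the lower barrier, by 1.5 kcal/mol.

The 3-cyanophenyl member comes to a barrier of 10.6 kcal/mol at B3LYP-D3(BJ)/def2-SVP, the propanoyl member to one of 11.6 kcal/mol: 1.0 kcal/mol apart, and so too close to call.

From B3LYP/def2-SVP to B3LYP-D3(BJ)/def2-SVP the 3-cyanophenyl member's barrier moves by -4.6 kcal/mol and the propanoyl member's by -2.1 kcal/mol: the gap (the propanoyl member's barrier less the 3-cyanophenyl member's) goes from -1.5 kcal/mol to +1.0 kcal/mol and so moves by 2.5 kcal/mol.

With 101 pairs of 97 reactions of this class counted, by size, the median move is 1.5 kcal/mol for a barrier and 0.3 kcal/mol for a gap, and eight gaps of ten move by 1.1 kcal/mol or less; the order that is called at B3LYP/def2-SVP, in 73 pairs, stands at B3LYP-D3(BJ)/def2-SVP in 64, is turned round in none and is too close to call in 9; this pair is among those counted.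

As for a further pair of this class, the gap at B3LYP/def2-SVP stands for the gap at B3LYP-D3(BJ)/def2-SVP, give or take 1.1 kcal/mol in eight cases of ten; a single barrier is another matter: its median move, 1.5 kcal/mol, is at least twice the gap's, 0.3 kcal/mol; what is counted is what the change of level does to a pair's gap, not the error of either level.

With 2.5 kcal/mol, the move of this pair's gap lies beyond the allowance of 1.1 kcal/mol; and the order that is called at B3LYP/def2-SVP cannot be called at B3LYP-D3(BJ)/def2-SVP.

How often such an estimate holds was counted on some computed cases of the class; for further cases it may hold less often.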